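Read from the drawing, `C[C:1](=[O:2])[N:3](C)[Si:9](C)(C)C>>C/[C:1]([O:2][Si:9](C)(C)C)=[N:3]\C` has a methyl group on C1, a methyl group on N3 and three methyl groups on Si9. The step drawn here, read from left to right, is a 1,3-shift of a silyl group from nitrogen to oxygen. On the left stands the amide `C[C:1](=[O:2])[N:3](C)[Si:9](C)(C)C`, whose N3 is bonded to C1, to its methyl group and to Si9, and whose O2 is bonded to C1 alone. On the right stands the silyl imidate `C/[N:3]=[C:1](\C)[O:2][Si:9](C)(C)C`, whose O2 links C1 to Si9 and whose N3 has two neighbours, C1 and its methyl group. Si9-O2 is the new bond on the product side, and Si9-N3 is gone. N3-C1 rises to a double bond, while C1-O2 drops to a single bond. The double bond of the product is drawn with the methyl group on N3 on the same side as the methyl group on C1, opposite O2. The energies are electronic, in the gas phase; both levels are run on one set of geometries, from B3LYP-D3(BJ)/def2-SVP; a reaction energy is the difference between the reactant and the product, each at its lowest located minimum. From B3LYP-D3(BJ)/def2-SVP to B3LYP-D3(BJ)/def2-TZVP this step's reaction energy goes from 4.0 kcal/mol to 2.4 kcal/mol; the shift is -1.6 kcal/mol. For this class (198 counted steps), the median shift is -1.7 kcal/mol and eight of ten fall between -2.3 kcal/mol and -1.5 kcal/mol; among those counted, this step lies inside that span. For a further step of this class, its reaction energy at B3LYP-D3(BJ)/def2-SVP less 1.7 kcal/mol stands for the one at B3LYP-D3(BJ)/def2-TZVP, with a margin of 0.6 kcal/mol, that span's farthest reach from its median; what the margin covers is the shift's spread among the counted steps, not the error of either level. Applied to this step, the rule turns 4.0 kcal/mol into 2.3 kcal/mol (less 1.7 kcal/mol); the calculation at B3LYP-D3(BJ)/def2-TZVP has 2.4 kcal/mol; the difference, 0.1 kcal/mol, is inside the margin.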